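Which bonds change in `O[C:4](O)=[O:3].CC(C)[CH2:1]C>>CC(C)[CH:1](C)[C:4](O)(O)[OH:3]`, and how is the barrier of this step corrected? In carbonic acid, C4 carries two hydroxyl groups and the doubly bonded O3; in isopentane, C1 is a methylene carbon that carries a methyl group, an isopropyl group, H1 and one further hydrogen. The bonds that change in this step: a carbon-carbon bond forms, a hydrogen-oxygen bond forms, a carbon-hydrogen bond breaks and a carbon-oxygen double bond becomes a single bond; the members of its class, steps that start from two molecules, drawn from a public data set and recomputed here, share this pattern. Of a structure only the changing bonds, and which of them have an atom in common, decide on membership; 10 non-hydrogen atoms is the largest member's size. The hydrogen H1 is handed from carbon to oxygen: C1-H1 breaks and O3-H1 forms. The two carbon skeletons are joined as C4-C1 forms. C4-O3 drops to a single bond. At the saddle point the reacting atoms C1, C4, O3 and H1 form a ring of four atoms. What is new in the product is the carbon-carbon link between the former acid carbon and the alkane chain, and the hydroxyl group on O3; C4 now bears three hydroxyl groups and C1, besides its methyl and isopropyl groups and its remaining hydrogen, bears C4. One level throughout, B3LYP-D3(BJ)/def2-SVP, gas phase, geometries and harmonic frequencies included; in this class two molecules meet at the saddle point; each barrier is taken from the separated molecules. At absolute zero the vibrations still hold energy, the zero-point energy; its change up to the saddle point corrects the electronic barrier. A correction of -3.5 kcal/mol leads from this step's barrier of 81.4 kcal/mol in electronic energy to 77.9 kcal/mol with zero-point energy. Among 86 steps of this class the correction runs from -2.9 kcal/mol to -1.0 kcal/mol in four cases of five, with -2.0 kcal/mol as its median; the step told here lies under that range. With only the electronic barrier of a further step in hand: take off 2.0 kcal/mol, keep 1.0 kcal/mol as margin; at least four of five counted steps lay inside. Checked on this step itself: 79.4 kcal/mol from the rule, 77.9 kcal/mol from the calculation, a distance of 1.5 kcal/mol, outside the margin.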